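`CC(C)(C)[C@@H:1](C)[C:5](=O)[CH:7]=[N+:8]=[N-:2]`

The bonds to be made and broken in this step join the labelled atoms C1, C5, C7 and N8 in `CC(C)(C)[C@@H:1](C)[C:5](=O)[CH:7]=[N+:8]=[N-:2]>>CC(C)(C)[C@@H:1](C)[CH:7]=[C:5]=O.[N:8]#[N:2]`.

As drawn, from left to right, this step is a Wolff rearrangement.

On the left stands one molecule, the diazo ketone `C[C@@H:1]([C:5](=O)[CH:7]=[N+:8]=[N-:2])C(C)(C)C`; on the right stand two, the ketene `C[C@@H:1]([CH:7]=[C:5]=O)C(C)(C)C` and dinitrogen `[N:8]#[N:2]`. One new bond appears on the product side: C1-C7, between two carbons that are linked through C5 in the reactant. Two bonds of the reactant are gone: C1-C5, which tied the alkyl carbon to the carbonyl carbon, and C7-N8, which tied the diazo carbon to the nitrogen pair. C1 is a stereocentre bearing a hydrogen, a methyl group and a tert-butyl group, and its fourth bond runs to C5 on the left and to C7 on the right; the drawing gives C7 the place that C5 holds around C1. In the product, C5 is the ketene carbon, bonded to its oxygen and to C7. C5-C7, a single bond in the reactant, rises to a double bond. N8 and N2 carry a formal positive and a formal negative charge in the diazo group. Both atoms are neutral in dinitrogen, where N8-N2 is drawn as a triple bond.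

The class is one in which one molecule becomes two; geometries, harmonic frequencies and energies are all computed at B3LYP-D3(BJ)/def2-SVP in the gas phase; a reaction energy here is the product side's energy less the reactant side's, taken between the separate, relaxed molecules of the two sides. In electronic energy the reaction energy is -21.3 kcal/mol, with zero-point energy -24.3 kcal/mol: this step's correction comes to -3.0 kcal/mol. Zero-point energy is what vibrations hold even at absolute zero; two molecules made from one have fewer vibrations together than the one had. Across all classes, over 8,144 computed steps in which one molecule becomes two (none larger than 24 non-hydrogen atoms), the median of the corrections is -3.8 kcal/mol and four in five fall between -5.0 kcal/mol and -2.4 kcal/mol; without a class to go by, the estimate is the electronic reaction energy less 3.8 kcal/mol, give or take 1.4 kcal/mol. Counting this class alone, 110 steps give a median correction of -2.9 kcal/mol, four in five between -3.0 kcal/mol and -2.7 kcal/mol; the step told here stands at the lower end of that range. The reaction energy with zero-point energy of a further step of this class is estimated by its electronic reaction energy less 2.9 kcal/mol, the margin being 0.2 kcal/mol (how far that range reaches from its median); neither margin says how accurate a reaction energy is at this level: each measures the spread of the correction. This step by the coarser rule: -25.1 kcal/mol, against -24.3 kcal/mol from the calculation, a gap of 0.8 kcal/mol, inside that rule's margin of 1.4 kcal/mol. The class's rule, worked likewise: -21.3 kcal/mol less 2.9 kcal/mol gives -24.2 kcal/mol, 0.1 kcal/mol from the computed -24.3 kcal/mol, inside the class's margin of 0.2 kcal/mol; here the class's rule comes nearer. This step's electronic reaction energy is better taken from ωB97M-V/def2-TZVP, which on the same geometries gives -32.8 kcal/mol.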